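How high is the barrier of the step below, and how does that figure depend on the kind of energy quoted?

The step as drawn is `N#Cc1cccc([C:2](=[CH2:3])[N-:7][N+:4]#[C:1]c2ccccc2)c1>>N#Cc1cccc([C:2]2=[N:7][N:4]=[C:1](c3ccccc3)[CH2:3]2)c1`. C1 carries a phenyl group and is drawn triply bonded to N4, which bears the formal positive charge. N7 bears the formal negative charge and links N4 to C2. C2 carries a phenyl ring with a cyano group in the meta position and is doubly bonded to C3, a methylene end. The step drawn here, read from left to right, is a 1,5-electrocyclisation of an N-vinyl nitrile imine.

The one bond that forms is C1-C3, between the two ends of the chain. The product holds a five-membered ring with two adjacent nitrogen atoms. In the drawing, N7-C2 rises to a double bond and C2-C3 drops to a single bond in the same step. C1-N4 goes from triple to double, and both formal charges are gone in the product.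

How high is the saddle point on the way from one end to the other? How far does that figure move when zero-point energy, enthalpy or free energy replaces the bare electronic energy?

Energies are given in electronic energy at ωB97M-V/def2-TZVP//B3LYP-D3(BJ)/def2-SVP in the gas phase, unless something else is named, and a barrier is counted from the reactant at its lowest located minimum. For the bare electronic energy, the calculation gives the step a barrier of 13.3 kcal/mol in electronic energy above the reactant at its lowest located minimum at ωB97M-V/def2-TZVP//B3LYP-D3(BJ)/def2-SVP in the gas phase. The saddle point stays the same structure from here on, and only the kind of energy changes.

Zero-point energy is the vibrational energy that a molecule keeps even in its lowest vibrational state. With this term the step shows a barrier of 12.6 kcal/mol in electronic energy with zero-point energy above the reactant at its lowest located minimum at ωB97M-V/def2-TZVP//B3LYP-D3(BJ)/def2-SVP in the gas phase. Going from electronic energy to electronic energy with zero-point energy at B3LYP-D3(BJ)/def2-SVP in the gas phase moves the barrier, counted from the reactant at its lowest located minimum, by 0.7 kcal/mol, which counts as about the same.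

Enthalpy is the next kind, and there the step has a barrier of 12.0 kcal/mol in enthalpy above the reactant at its lowest located minimum at ωB97M-V/def2-TZVP//B3LYP-D3(BJ)/def2-SVP in the gas phase. Going from electronic energy to enthalpy at B3LYP-D3(BJ)/def2-SVP in the gas phase lowers the barrier, counted from the reactant at its lowest located minimum, by 1.3 kcal/mol.

Free energy comes next, and the harmonic treatment gives the step a barrier of 14.3 kcal/mol in free energy (harmonic, 1 atm) above the reactant at its lowest located minimum at ωB97M-V/def2-TZVP//B3LYP-D3(BJ)/def2-SVP in the gas phase. Going from electronic energy to free energy (harmonic, 1 atm) at B3LYP-D3(BJ)/def2-SVP in the gas phase moves the barrier, counted from the reactant at its lowest located minimum, by 1.0 kcal/mol, which counts as about the same. A separate treatment of the low modes gives the step a barrier of 13.6 kcal/mol in free energy (low modes after Grimme, 1 atm) above the reactant at its lowest located minimum at ωB97M-V/def2-TZVP//B3LYP-D3(BJ)/def2-SVP in the gas phase.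

The standard state is the last setting to change. With the harmonic treatment the step then has a barrier of 14.3 kcal/mol in free energy (harmonic, 1 M) above the reactant at its lowest located minimum at ωB97M-V/def2-TZVP//B3LYP-D3(BJ)/def2-SVP in the gas phase. With the low modes after Grimme it has a barrier of 13.6 kcal/mol in free energy (low modes after Grimme, 1 M) above the reactant at its lowest located minimum at ωB97M-V/def2-TZVP//B3LYP-D3(BJ)/def2-SVP in the gas phase.

What remains is where the step leads, from the open chain to the ring. The path ends with a reaction energy in electronic energy between the minima at the two ends of the path at B3LYP-D3(BJ)/def2-SVP in the gas phase that comes to -41.3 kcal/mol. The step closes with a reaction energy in electronic energy between the minima at the two ends of the path at ωB97M-V/def2-TZVP//B3LYP-D3(BJ)/def2-SVP in the gas phase that comes to -51.6 kcal/mol.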